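Two fused aromatic frameworks face each other across each moving bond, and the flanking atoms come first here. In `C1CON(C1)CCC(N1CCc2[nH][n:8][c:4]([c:3]2[CH2:5]1)-[c:1]1[c:7]2[cH:9]cccc2cc[cH:2]1)=O`, case A, a naphthalene unit joins through C1 to C4 of a pyrazole ring, and that pyrazole shares an edge with a six-membered ring holding an amide nitrogen. Next to the axis of case A, C2 bears a hydrogen, C7 belongs to a fused ring, N8 is bare and C3 belongs to a fused ring. In `NC(=O)c1cc(Cl)c(cc1)NC([C@@H]([S:10][c:14]1[n:13]([c:15]2nc(ncc2n1)Cl)-[c:16]1[c:12]2ccccc2cc[cH:11]1)C)=O`, case B, a naphthalene unit joins through C16 to N13 of an imidazole ring, and that imidazole shares an edge with a six-membered ring holding two nitrogens and a chlorine. Next to the axis of case B, C12 belongs to a fused ring, C11 bears a hydrogen, C14 bears a sulfur substituent and C15 belongs to a fused ring. OrbMol v2 (a neural network potential) provided both energies and geometries. Alike at the moving part are the naphthalene attachment, through the carbon beside a ring junction, and the five-membered ring on the far side of the axis. In each the step is a rotation around the bond linking two aromatic rings, through the flat form. The axis ends on carbon C4 in case A and on ring nitrogen N13 in case B. Further out, case A carries a ring nitrogen bearing hydrogen and an amide chain ending in a five-membered ring of adjacent nitrogen and oxygen, while case B carries a thioether chain ending in a chlorinated benzene ring with a primary amide. The molecules differ in more than the groups next to the axis. Going through the plane brings C7 of case A past N8 and C2 past C3. At the outset the angle between the two ring planes of case A is about 45°, at the top 7°, at the finish about 55°. At the top, where C7 of case A meets N8, H9···N8 is down to 2.12 Å; at the top, where C2 of case A meets C3, H2···H5 is down to 1.92 Å. Gas-phase electronic energy is meant, counted from the starting form. The path crosses a saddle point 4.0 kcal/mol above the start for case A. Each barrier comes from one starting conformer only. The end of case A lies at 0.4 kcal/mol against the start, which counts as level. Each molecule has one computed saddle point here, and others may exist. Case B now follows the same course. In the flat form of case B C14 lines up with C11, and C15 with C12. The angle between the two ring planes of case B goes from about 85° at the outset to 5° at the top and to about 80° at the finish. At the top, where C14 of case B meets C11, S10···H11 is down to 2.16 Å. Rotation here demands a climb of 30.1 kcal/mol to the saddle point for case B. The potential mimics ωB97M-V with def2-TZVPD. The end of case B lies 2.8 kcal/mol above the start. From case A to case B the barrier goes up by 26.1 kcal/mol.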